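What can be said about this barrier before anything is computed for this molecule? Start with the drawings. The reactant `c1no[cH:5][n:8]1` is a ring of five atoms: two carbons, two nitrogens and one oxygen. C5 sits between the ring oxygen and N8, and it carries H5. In the product `c1n[o+][c-:5][nH:8]1` the ring atoms are joined as they were, but the former H5 now stands on N8. C5 is drawn with a negative formal charge and no hydrogen, and the neighbouring oxygen with a positive one.

The bookkeeping is short. C5-H5 breaks, and N8-H5 forms. C5 and N8 are direct neighbours in the ring, so the hydrogen moves from one atom to the atom next door. At the transition state the reacting atoms C5, H5 and N8 form a ring of three atoms. Nothing else on the drawings changes its partners.

How high is the climb for a hydrogen shift of this shape? A word on conventions before the energies: unless something else is named, an energy here is an electronic energy at ωB97M-V/def2-TZVP on geometries from B3LYP-D3(BJ)/def2-SVP in the gas phase, and a barrier is counted from the minimum at the reactant end of the path. For this molecule the calculation finds a barrier of 75.9 kcal/mol in electronic energy above the minimum at the reactant end of the path at ωB97M-V/def2-TZVP//B3LYP-D3(BJ)/def2-SVP in the gas phase. What does the product side look like? The path ends with a reaction energy of 27.5 kcal/mol in electronic energy between the minima at the two ends of the path at ωB97M-V/def2-TZVP//B3LYP-D3(BJ)/def2-SVP in the gas phase. As for where the saddle point lies on the path, the transition state is central.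

Now back to the opening question. How much of this was available from related reactions alone? That depends on what counts as related.

The class is defined by the bonds that form and break (N8-H5 forms, and C5-H5 breaks), by one reactant molecule and by the data set of Grambow, Pattanaik and Green, computed anew at B3LYP-D3(BJ)/def2-SVP; nothing else is shared by rule. The numbers of the class are counted over 52 of the reactions of this class from the data set of Grambow, Pattanaik and Green that we have computed anew, drawn by lot, each with a path of our own that joins its two ends.

The anchor of this group is a median barrier of the class of 75.6 kcal/mol in electronic energy above the minimum at the reactant end of the path. Toward the upper end of the spread stands a 90th-percentile barrier of the class of 88.1 kcal/mol. On the product side the group shows a median reaction energy of the class of 49.7 kcal/mol in electronic energy.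

What does the card say for our molecule when our molecule is kept out of the count? Here the class card's estimate of 75.5 kcal/mol for the barrier in electronic energy above the minimum at the reactant end of the path at ωB97M-V/def2-TZVP//B3LYP-D3(BJ)/def2-SVP in the gas phase, made without this reaction, came out 0.4 kcal/mol too low. How good is such a number in general use over the same set? The test gives a mean absolute error of 7.1 kcal/mol for the card's own estimate of the barrier in electronic energy (the median of the other members), each member left out in turn.

Energies are one thing; where does the hydrogen sit while it crosses? The related transition states show a median C5-H5 length of 1.39 Å at the transition states of the class, with a 10th-percentile C5-H5 length of 1.35 Å. For the new bond to nitrogen they show a 10th-percentile N8-H5 length of 1.14 Å. The optimised saddle point of this reaction has 1.27 Å for N8-H5 and 1.31 Å for C5-H5 at the transition state. For the bond to carbon, the class card's estimate of 1.39 Å for C5-H5 at the transition state, made without this reaction, came out 0.08 Å too long. For the bond to nitrogen, the class card's estimate of 1.18 Å for N8-H5 at the transition state, made without this reaction, came out 0.09 Å too short.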